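What actually changes in this step, and how high is the barrier: `O(C(C)=O)[C@]1(C)C(=O)C2=CN(C(/C=C/C(=C/[C@H](CC)C)C)=CC2=C(C1=O)Cl)C[C:2]#[CH:3].c1cc(OC)ccc1[N:6]=[N+:4]=[N-:5]>>ClC1=C2C(C([C@@](OC(C)=O)(C1=O)C)=O)=CN(C[c:2]1[n:6](-c3ccc(cc3)OC)[n:4][n:5][cH:3]1)C(/C=C/C(C)=C/[C@@H](C)CC)=C2`?

Two bonds have to be made, C3-N5 and C2-N6, and the drawing shows no bond broken outright. In kind, the step is a cycloaddition of an azide to a terminal alkyne that gives the 1,5-triazole.

Let us go through the reacting atoms one at a time. C3 is the terminal alkyne carbon and bears the hydrogen. C2 is the inner alkyne carbon, and it carries the methylene group that ties the alkyne to the ring nitrogen of the substrate's bicyclic core. On the azide, N5 is the terminal nitrogen, N4 is the central one, and N6 bears the anisyl ring. The drawing therefore pairs the hydrogen-bearing carbon with the terminal nitrogen, and the methylene-bearing carbon with the anisyl-bearing nitrogen. The product carries a new five-membered ring of three nitrogens and two carbons. In the reactants, C3-C2 is drawn as a triple bond and N4-N5 as a double bond, and all four of these atoms are ring members in the product.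

That leaves several questions open. How long are the two new bonds at the saddle point, and which has come further? What remains of the two multiple bonds there? How high is the barrier, and where does the step finish? OrbMol v2 (a neural network potential) yielded both geometries and energies. The potential imitates ωB97M-V/def2-TZVPD. A small network taught on like steps at the potential's target DFT level corrected both geometries and energies.

Begin with the lengths. Of the two new bonds, C3-N5 at the transition state, 2.04 Å, is shorter than C2-N6, 2.17 Å. For comparison, the product has C3-N5 of length 1.36 Å at the product end and a C2-N6 distance of 1.36 Å at the path's end.

Next, how far has each bond changed? For this question, charges and Wiberg bond orders come from GFN2-xTB. The transition state has a bond order of 0.33 for C3-N5 at the saddle point and a bond order of 0.25 for C2-N6. The two multiple bonds show a bond order of 2.54 for C3-C2 and a bond order of 2.05 for N4-N5.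

Now to the height of the step: the zero is the two partners' complex, in gas-phase electronic energy. In this calculation the step faces an activation barrier of 25.4 kcal/mol. Just one starting arrangement and conformer of the partners was followed.

And where does the step finish? The computed step comes with a -63.8 kcal/mol reaction energy between the two end minima.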